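At the reactant end there are two separate molecules, sitting side by side as a complex, with every bond still as drawn. One is `CCC(=O)[N-:1][N+:2](C)=[CH2:3]`: a three-atom unit in which N1 carries the formal negative charge and the propanoyl group, N2 carries the formal positive charge and a methyl group, and C3 is a terminal methylene carbon drawn with a double bond to N2. The other is `Br[C:7]#[CH:8]`, an alkyne with bromine on C7 and a hydrogen on C8. The product is `CCC(=O)[N:1]1[N:2](C)[CH2:3][CH:8]=[C:7]1Br`, a five-membered ring.

Reading reactant against product tells which bonds have to change. C3-C8 forms and N1-C7 forms, and these two new bonds close the ring. C3-N2 drops to a single bond. The triple bond C8-C7 ends as the double bond of the ring, with bromine still attached to C7, next to the acylated nitrogen.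

That leaves the things the drawings cannot tell. How high is the climb? Where on the path does the top lie? Do the two new bonds grow side by side, or does one of them wait for the other?

Two conventions are needed to follow the path. On energies, the level is B3LYP-D3(BJ)/def2-SVP in the gas phase and the energies are given in electronic energy, unless something else is named; a barrier is counted from the complex of the two partners. On bonding, by bond order is meant the Wiberg bond order in the IAO basis.

The place to look on the way up is the pair of gaps between the two molecules, one at the carbon end of the three-atom unit and one at its nitrogen end. In the calculation, at 24% of the stretch of the path in which the bonds change the electronic energy at B3LYP-D3(BJ)/def2-SVP in the gas phase is 12.5 kcal/mol above the complex of the two partners, with C3-C8 at 2.26 Å (bond order 0.26), N1-C7 at 2.53 Å (0.15).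

Now the height of the climb itself. The path has a 12.6 kcal/mol barrier in electronic energy above the complex of the two partners at B3LYP-D3(BJ)/def2-SVP in the gas phase. A second energy evaluation on the same geometries yields a 15.5 kcal/mol barrier in electronic energy above the complex of the two partners at ωB97M-V/def2-TZVP//B3LYP-D3(BJ)/def2-SVP in the gas phase. As for the position of the top, the transition state lies at 27% of the stretch of the path in which the bonds change.

Beyond the top, the thing to watch is again the same pair of contacts, now read beside the energy of the system relative to where it began. The ring is taking shape there, and each of the two closing bonds can be checked against the length of an ordinary single bond of its kind. Computed for that region, at 74% of the stretch of the path in which the bonds change the electronic energy at B3LYP-D3(BJ)/def2-SVP in the gas phase is 23.7 kcal/mol below the complex of the two partners, with C3-C8 at 1.57 Å (bond order 0.95), N1-C7 at 1.88 Å (0.69).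

What remains is the question of sequence for the two ring-closing bonds over the whole course of the reaction. On that point, along the path N1-C7 lags behind C3-C8.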